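Two bonds have to form and one has to break in `CC[C:2](CC)=[O+:3][O-:8].CC[OH:5]>>CC[C:2](CC)([O:3][OH:8])[O:5]CC`: C2-O5 and O8-H5 form, and O5-H5 breaks.

The step drawn here, read from left to right, is an addition of the O-H bond of a single water or alcohol molecule across a carbonyl oxide, computed in the gas phase. Partner A is `CC[C:2](CC)=[O+:3][O-:8]`, which bears C2, O3 and O8, and partner B is `CC[OH:5]`, which bears O5 and H5.

Next, the surroundings of the reacting atoms. C2 carries two ethyl groups and a double bond to O3, which bears a formal positive charge. O8 is bonded to O3 and bears a formal negative charge. O5 carries one ethyl group and H5. In the product, C2 has four single bonds, to two ethyl groups, to O3 and to O5. C2-O3 drops to a single bond, O3 and O8 stay joined, and the former H5 sits on O8.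

At the transition state, how close has O5 come to C2, and which oxygen is H5 nearer to? The optimised structure has C2-O5 measuring 2.04 Å at the transition state, and O5-H5 at the transition state, 1.10 Å, is shorter than O8-H5, 1.40 Å. For scale, the ends of the path offer O5-H5 measuring 0.99 Å at the reactant end of the path, O8-H5 measuring 0.98 Å at the product end of the path and C2-O5 measuring 1.42 Å.

How far has each bond come? Charges are IAO charges and bond orders are Wiberg bond orders in the IAO basis, at B3LYP-D3(BJ)/def2-SVP. In the calculation, C2-O5 stands at 33% of its change in bond order at the transition state, O8-H5 stands at 27% of its change in bond order, and O5-H5 stands at 26% of its change in bond order. On average the three forming and breaking bonds stand at 29% of their change in bond order, and the saddle point is early. What of the two bonds to the moving hydrogen? Here along the path O8-H5 and O5-H5 change together, and at the transition state, O8-H5 and O5-H5 are about equally far along. Does anything stop on the way from one end to the other? The path has a single stage.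

Where do the frontier orbitals of the two partners stand, and what do the charges on the oxygens do? The gap from the HOMO of partner B to the LUMO of partner A at B3LYP-D3(BJ)/def2-SVP, 5.6 eV, is smaller than the gap from the HOMO of partner A to the LUMO of partner B at B3LYP-D3(BJ)/def2-SVP, 7.3 eV. The atom that gives up H5 carries -0.57 e on O5 at the reactant end of the path and -0.49 e on O5 at the transition state. The oxygen that receives it has -0.47 e on O8 at the reactant end of the path and -0.47 e on O8 at the transition state.

What does it cost to bend each partner into its shape at the saddle point, and what is won back? What follows is enthalpy at M06-2X/def2-TZVP on geometries from B3LYP-D3(BJ)/def2-SVP in the gas phase, with each barrier counted from the complex of the two partners, wherever nothing else is named. The electronic distortion energy of partner B at B3LYP-D3(BJ)/def2-SVP in the gas phase, 8.2 kcal/mol, is smaller than that of partner A, 18.7 kcal/mol. Against this stands an electronic interaction energy of -35.4 kcal/mol between the two distorted partners at the transition state at B3LYP-D3(BJ)/def2-SVP in the gas phase.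

How high is the climb from the complex? The calculation gives a 5.0 kcal/mol barrier at M06-2X/def2-TZVP//B3LYP-D3(BJ)/def2-SVP in the gas phase, in enthalpy, above the complex of the two partners. And where does the step end? It closes with a reaction energy of -33.6 kcal/mol at M06-2X/def2-TZVP//B3LYP-D3(BJ)/def2-SVP in the gas phase, in enthalpy, between the minima at the two ends of the path.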